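A: The drawn reaction is `C1(=O)NC(=O)C(N/C1=C\c1c2cc(ccc2[nH]c1C(C)([CH:4]=[CH2:6])C)CC=C(C)C)=O.c1c([C:2]#[N+:9][O-:7])ccc(c1)F>>C(c1c(/C=C2\NC(C(=O)NC2=O)=O)c2cc(CC=C(C)C)ccc2[nH]1)([C@@H:4]1[O:7][N:9]=[C:2](c2ccc(F)cc2)[CH2:6]1)(C)C`. The substrate carries a vinyl group, C4 and C6, on a carbon with two methyl groups. The fluorophenyl nitrile oxide brings the chain C2, N9 and O7.

B: Which bonds must form?

A: C6-C2 forms, and C4-O7 forms. The product holds a new five-membered ring. In the product, C6-C4 is drawn as a single bond and C2-N9 as a double bond. The other double bonds of the substrate are drawn unchanged.

B: What kind of step is that?

A: The drawing shows a cycloaddition of a nitrile oxide to a terminal alkene.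

B: What would somebody reason from the drawings?

A: The forecaster was shown the drawings, the bonds that change, the method and what was asked, but no number. The forecaster judged the alkene to be unactivated. The forecaster thought the para-fluorine would hardly change the dipole.

B: What would the barrier depend on, then?

A: The forecaster reasoned that bending the linear dipole would cost energy and that strong bond formation would repay it. The forecaster also reasoned that the two partners in contact would attract each other. It expected part of that attraction to be lost at the saddle point, and this loss should add to the barrier.

B: And what about the two forming bonds?

A: The forecaster expected C6-C2 to be the shorter of the two at the saddle point, since the carbon end of the dipole should overlap well with the terminal alkene carbon. The forecaster reasoned that the quaternary carbon beside C4 would hold O7 back, and that C4-O7 would stay the longer contact.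

B: Now the calculation. What stands behind its numbers?

A: OrbMol v2 (a neural network potential) gave both energies and geometries. The potential mimics ωB97M-V with def2-TZVPD. A small network trained on similar steps at the potential's target DFT level corrected geometries and energies alike.

Energies are gas-phase electronic energy, counted from the partners' complex.

B: How high is the step?

A: The calculation arrives at an activation barrier of 18.2 kcal/mol. The blind forecast of 17.0 kcal/mol for the barrier lay 1.2 kcal/mol too low. One conformer and arrangement of the partners was followed, and a lower one may exist.

B: And the energy of the whole step?

A: The two sides differ by a -45.4 kcal/mol reaction energy, between the minima at either end.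

B: Now the bonds.

A: Bond orders (Wiberg) and charges come from GFN2-xTB. Of the bonds that the partners bring, the calculation finds C6-C4 with a bond order of 1.70 in the transition state, C2-N9 with a bond order of 2.06 and N9-O7 with a bond order of 1.38.

B: And the two that form?

A: There the calculation gives C6-C2 with a bond order of 0.26 and C4-O7 with a bond order of 0.18.

B: What are the distances?

A: Two reference lengths open the comparison: C6-C2 measuring 1.50 Å at the path's product end and C4-O7 measuring 1.44 Å at the path's product end. Against those, the computed saddle point has a C6-C2 separation of 2.19 Å in the transition structure. The guess of 2.22 Å for C6-C2 was 0.03 Å too long.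

B: And the carbon-oxygen contact?

A: That same structure has a C4-O7 length of 2.29 Å at the saddle point. On this contact, the guess of 2.42 Å for C4-O7 was 0.13 Å too long.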